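Notes to self on the amide plus imine exchange. What the forecaster could see: the two reactants `[H]/N=[CH:8]\C` and `C[C:7](=O)[NH2:9]`, the two products `C[CH:7]=O` and `[H]/N=[C:8](\C)[NH2:9]`, the list of bonds that change, and the method to be used. What it could not see: any energy, any distance, any bond order of the calculation. Everything it said came from the drawings.

The drawings themselves are quickly read. C8 is the imine carbon and carries H8 and a methyl group. C7 is the carbonyl carbon of the amide and carries N9 and a methyl group. Between the two sides, C8-H8 breaks and C7-N9 breaks, while C7-H8 forms and N9-C8 forms. The four reacting atoms C7, N9, C8 and H8 make up a ring of four at the saddle point, and the hydrogen and the amino group swap carbons.

Now the forecaster's reasoning, kept short. The forecaster pictured a single exchange in a four-membered ring, with a hydrogen bridging the two carbons and a nitrogen bridging the same two carbons. It reasoned that orbital overlap in such a ring on two planar carbons would be poor, so the barrier should be a high one. The forecaster argued that the nitrogen would give up its delocalisation into the carbonyl group and would find a like delocalisation in the product. From this it inferred that the two sides should lie close in energy. The forecaster assumed that the two bond changes would run evenly, and it concluded that the transition state should be central. For the lengths, the forecaster thought that the light hydrogen would keep C8-H8 stretched only a little beyond a normal bond. The heavier carbon-nitrogen bond C7-N9 was expected to be stretched by a good deal.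

Then the calculation, geometry before energy. The saddle point has C7-H8 at 1.57 Å and N9-C8 at 1.53 Å and C8-H8 at 1.33 Å and C7-N9 at 1.62 Å at the transition state. To read how much bonding sits behind these distances I need a definition: charges are IAO charges and bond orders are Wiberg bond orders in the IAO basis, at B3LYP-D3(BJ)/def2-SVP on the data set's geometries. For the two forming bonds, the bond order of C7-H8 at the transition state, 0.29, is smaller than that of N9-C8, 0.84. For the two breaking bonds, the bond order of C8-H8 at the transition state, 0.51, is smaller than that of C7-N9, 0.70. As shares of each bond's own change: N9-C8 has made 71% of its change in bond order at the transition state, and C7-H8 has made 33% of its change in bond order. On the breaking side, C8-H8 has made 45% of its change in bond order, and C7-N9 has made 42% of its change in bond order. For the pair of breaking bonds, at the transition state, C8-H8 and C7-N9 are about equally far along. Over the whole ring, on average the four forming and breaking bonds stand at 48% of their change in bond order at the transition state. The charges are worth a line in these notes too: the calculation gives H8 with a charge of 0.00 e, next to C7 with a charge of 0.38 e and N9 with a charge of -0.30 e.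

Energies next, and the convention has to be fixed for them: the level is B3LYP-D3/TZVP in the gas phase and the energies are given in electronic energy, unless something else is named; a barrier is counted from the separate reactants, each as the data set optimised it on its own. The energies are the RGD1 data set's own, at B3LYP-D3/TZVP; the set assigned the saddle point to this reaction with a trained classifier and reports no path followed from it at a DFT level; bond orders and charges are ours, at B3LYP-D3(BJ)/def2-SVP on the data set's geometries. For the forward direction the calculation gives a barrier of 65.9 kcal/mol in electronic energy at B3LYP-D3/TZVP in the gas phase (above the separate reactants, each as the data set optimised it on its own). Between the two sides it gives a reaction energy of 8.2 kcal/mol in electronic energy at B3LYP-D3/TZVP in the gas phase (between the molecules of the two sides, each as the data set optimised it on its own). At this level the calculation puts the products further uphill than the forecast of two sides close in energy implied. For the way back it gives a 57.7 kcal/mol reverse barrier in electronic energy at B3LYP-D3/TZVP in the gas phase (above the separate products, each as the data set optimised it on its own).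

Verdicts, item by item. On the height: the blind forecast of 46.0 kcal/mol for the barrier in electronic energy at B3LYP-D3/TZVP in the gas phase (above the separate reactants, each as the data set optimised it on its own) came out 19.9 kcal/mol too low. On the carbon-hydrogen bond that breaks: the blind forecast of 1.35 Å for C8-H8 at the transition state came out 0.02 Å too long, which counts as a hit. On the carbon-nitrogen bond that breaks: the forecast of 1.95 Å for C7-N9 came out 0.33 Å too long. On where the saddle point stands between the two sides: the blind forecast that the transition state would be central holds: this is a central transition state.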